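Look with me at the reacting atoms in `[CH:8]#[N+:6][CH2-:4].COC[CH:5]=[CH2:2]>>COC[C@@H:5]1[CH2:4][N:6]=[CH:8][CH2:2]1`, and you can read off what sits on each: C5 carries a methoxymethyl group, C2 is a methylene end, C8 carries one hydrogen, and C4 is a methylene carbon with a formal negative charge, bonded to the positively charged N6. The step drawn here, read from left to right, is a 1,3-dipolar cycloaddition of a nitrile ylide to an alkene. What are the molecules? On the left, `[CH:8]#[N+:6][CH2-:4]` is the ylide, a chain of three heavy atoms with a triple bond between carbon and nitrogen, and `[CH2:2]=[CH:5]COC` is an alkene that ends in a methyl ether. On the right, `COC[C@H:5]1[CH2:2][CH:8]=[N:6][CH2:4]1` is one five-membered ring holding one nitrogen, with a carbon-nitrogen double bond and no formal charges. Which bonds are new? C8-C2 forms and C4-C5 forms. And what is gone? The double bond of the alkene: C2-C5 drops to a single bond. In the product, C5 is a stereocentre, drawn with one configuration. One set of geometries, optimised at B3LYP-D3(BJ)/def2-SVP, serves both levels; electronic energies in the gas phase are used throughout; reaction energies are differences between the separate, relaxed molecules of the two sides. The reaction energy of this step is -74.9 kcal/mol at M06-2X/def2-TZVP, -78.2 kcal/mol at ωB97M-V/def2-TZVP: the reaction energy shifts by -3.3 kcal/mol. For this class (262 counted steps), the shift has its median at -3.8 kcal/mol; -4.3 kcal/mol to -3.4 kcal/mol holds eight of ten; among those counted, this step lies over that span. As to a further step of the class, the reaction energy at ωB97M-V/def2-TZVP is estimated as the one at M06-2X/def2-TZVP less 3.8 kcal/mol, give or take 0.5 kcal/mol (how far the span above reaches from its median); it is the shift's spread that the margin measures: how near either level comes to the true value is another matter. Applied to this step, the rule turns -74.9 kcal/mol into -78.7 kcal/mol (less 3.8 kcal/mol), against -78.2 kcal/mol at ωB97M-V/def2-TZVP, a gap of 0.5 kcal/mol, inside the margin; a step beyond the span's end nearer the median can still lie inside the margin, which is the span's longer side.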